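Which groups sit on the reacting atoms of `C/[N+:3]([CH2-:5])=[CH:8]/C#N.C[C:9]#[C:2]CO>>C[N:3]1[CH2:5][C:9](C)=[C:2](CO)[C@@H:8]1C#N`? In `C/[N+:3]([CH2-:5])=[CH:8]/C#N` three atoms carry the change: C5 is a methylene end with a formal negative charge, N3 bears a methyl group and a formal positive charge, and C8 bears one hydrogen and the cyano group and stands double-bonded to N3. In `C[C:9]#[C:2]CO` the two reacting atoms are the alkyne carbons: C9 bears a methyl group and C2 bears a hydroxymethyl group.

What joins what? Two bonds form, C8-C2 and C5-C9. C5 and C8 are the two ends of a three-atom chain and C2 and C9 are neighbours, so a ring closes. The product `CC1=C(CO)[C@H](C#N)N(C)C1` holds a five-membered ring of four carbons and one nitrogen.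

Where do the groups end up? C8 is joined to C2, so the cyano group and the hydroxymethyl group stand on neighbouring ring atoms. C9 is joined to C5, so the methyl group from the alkyne stands on the ring carbon next to the ring's one methylene. The cyano group and the hydroxyl group keep all their bonds.

What remains of the charges and the multiple bonds? C2-C9 drops to a double bond, and this double bond lies inside the ring. N3 ends with three single bonds, to its methyl group, to C5 and to C8, and the product carries no formal charge. C8, with four different substituents, is a stereocentre in the product.

Each number in a solvent rests on single points at the gas-phase geometries, in electronic energy at B3LYP-D3(BJ)/def2-SVP, and is set against the gas phase; the barrier is counted from the complex of the two partners; up to 0.5 kcal/mol counts as about the same. The calculation finds a barrier of 7.8 kcal/mol in the gas phase.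

The conductor-like model raises the barrier by 1.7 kcal/mol in acetonitrile and raises it by 0.9 kcal/mol in toluene. SMD raises the barrier by 2.0 kcal/mol in acetonitrile and raises it by 1.1 kcal/mol in toluene. Which of the two continuum models is used, the conductor-like one or SMD, moves the barrier by no more than 0.5 kcal/mol for either solvent.

The charges are IAO charges. The labelled atoms are the methylene carbon C5, the nitrogen N3 and the cyano-bearing carbon C8 of the left-hand structure and the alkyne carbons C2 and C9 of its partner; at them C8-C2 and C5-C9 form, and C2-C9 drops to a double bond. At the transition state the labelled atoms bear 0.14 e less charge, signs aside, than at the reactant end of the path. Take 100 steps computed alike whose labelled atoms bear over 0.10 e less charge, signs aside, at the transition state: acetonitrile in the conductor-like model lowers the barrier in 31 of them, leaves it about the same in 37 and raises it in 32; this step is among the 32 with the higher barrier; in SMD acetonitrile raises this step's barrier.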